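Both paths share one start, `CO/[CH:2]=[CH:10]/[CH:3]=[CH:6]\[CH:1]=[C:9](\C)[CH3:5]`, and one departing hydrogen. I read the chain. The methoxy group stands on C2. Three double bonds follow along the chain: C2-C10, C3-C6 and C1-C9. Single bonds link them. C9 carries two methyl groups, and C5 is the carbon of one of them. H5 is bonded to C5. In both paths the H5-C5 bond breaks. In both paths C5-C9 rises to a double bond, and C1-C6 rises to a double bond as well. C9-C1 drops to a single bond. C6-C3 drops to a single bond too.

Where does the hydrogen land? That is the fork. One path is `CO/[CH:2]=[CH:10]/[CH:3]=[CH:6]\[CH:1]=[C:9](\C)[CH3:5]>>CO[CH2:2]/[CH:10]=[CH:3]\[CH:6]=[CH:1]/[C:9](C)=[CH2:5]`, the one-seven hydrogen shift to ZZ-triene. Here H5-C2 forms, at the carbon with the methoxy group. C3-C10 rises to a double bond, and C10-C2 drops to a single bond. The other path is `CO/C=C/[CH:3]=[CH:6]\[CH:1]=[C:9](\C)[CH3:5]>>CO/C=C/[CH2:3]/[CH:6]=[CH:1]\[C:9](C)=[CH2:5]`, the one-five hydrogen shift to EZ-triene. Here H5-C3 forms. The double bond next to the methoxy group stays as drawn. Each product is again a triene.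

Three things are open, and I take them in turn. How far has each transfer come at its transition state? How high is each barrier? What sets the two transition states apart?

I fix my terms here: the bond orders are of Wiberg's kind, in the IAO basis and the charges are IAO charges, at B3LYP-D3(BJ)/def2-SVP.

I take the one-seven path. Which of the two bonds to H5 is the shorter at the saddle point? H5-C2 at the transition state of the one-seven hydrogen shift to ZZ-triene path, 1.35 Å, is shorter than H5-C5, 1.41 Å. How far has each of them come? H5-C5 and H5-C2 are about equally far along at the transition state of the one-seven hydrogen shift to ZZ-triene path.

Now the one-five path, with the same two questions. H5-C3 at the transition state of the one-five hydrogen shift to EZ-triene path, 1.44 Å, and H5-C5, 1.44 Å, are about the same. H5-C5 and H5-C3 are about equally far along at the transition state of the one-five hydrogen shift to EZ-triene path. And where does each saddle point stand along its path? The transition state is central in both paths.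

Now I turn to the energies. Energies are given in electronic energy at ωB97M-V/def2-TZVP//B3LYP-D3(BJ)/def2-SVP in the gas phase, unless something else is named, and a barrier is counted from the reactant at its lowest located minimum. How high is each barrier, and what is the gap? From the one-seven hydrogen shift to ZZ-triene path to the one-five hydrogen shift to EZ-triene path the barrier in electronic energy above the reactant at its lowest located minimum at ωB97M-V/def2-TZVP//B3LYP-D3(BJ)/def2-SVP in the gas phase goes up by 10.8 kcal/mol, from 34.7 kcal/mol to 45.5 kcal/mol. Set side by side, the one-seven hydrogen shift to ZZ-triene path is favoured over the one-five hydrogen shift to EZ-triene path, of the paths computed.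

What differs at the two transition states? I start with the charges. The two paths are about the same in the charge on H5 and the charge on C5, all at the transition state. Next I look at the carbon that receives the hydrogen. The receiving carbon carries a charge of 0.01 e on C2 at the transition state of the one-seven hydrogen shift to ZZ-triene path. Its counterpart carries a charge of -0.20 e on C3 at the transition state of the one-five hydrogen shift to EZ-triene path.

I move on to the products. In the one-seven product the three double bonds stand in one unbroken chain, and the methoxy group sits on C2 at its end. In the one-five product C3 lies between two double bonds, and the methoxy group stays on a double bond. How do the two reactions compare in energy? The reaction energy in electronic energy between the separate, relaxed molecules of the two sides at ωB97M-V/def2-TZVP//B3LYP-D3(BJ)/def2-SVP in the gas phase on the one-five hydrogen shift to EZ-triene path, 9.1 kcal/mol, is lower than that on the one-seven hydrogen shift to ZZ-triene path, 11.9 kcal/mol.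

One more pair of barriers remains for me to read. The barrier in electronic energy above the reactant at its lowest located minimum at B3LYP-D3(BJ)/def2-SVP in the gas phase on the one-five hydrogen shift to EZ-triene path, 44.0 kcal/mol, is higher than that on the one-seven hydrogen shift to ZZ-triene path, 29.4 kcal/mol.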